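Bonds that change in `CCC/[C:9](C)=[S+:6]/[O-:7].c1ccc([C:2]#[CH:5])nc1>>CCC[C@:9]1(C)[S:6][O:7][CH:5]=[C:2]1c1ccccn1`: C9-C2 and O7-C5 are the two that form, and no drawn bond breaks. C9-S6 drops to a single bond, C2-C5 goes from triple to double, and S6-O7 is a single line on both sides of the drawing.

The step drawn here, read from left to right, is a 1,3-dipolar cycloaddition of a sulfine (a thiocarbonyl oxide) to an alkyne.

Reading the sulfine `CCC/[C:9](C)=[S+:6]/[O-:7]`: C9 carries a methyl group and a propyl group and is double-bonded to S6. S6 holds the formal plus charge, and O7 holds the formal minus charge. Reading the alkyne `[CH:5]#[C:2]c1ccccn1`: C2 carries the pyridine ring, attached at the ring carbon next to the ring nitrogen, and C5 is the terminal carbon with its one hydrogen.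

The pairing is fixed by the drawing: C9 is joined to C2, the alkyne carbon with the pyridine ring, and O7 is joined to the terminal carbon C5. In the drawn product the ring runs C9, S6, O7, C5, C2 and back to C9, which makes five atoms. The formal charges on S6 and O7 are gone there. C9 now has four single bonds, to the methyl group, the propyl group, S6 and C2, and it is drawn as a stereocentre. The pyridine ring stays on C2, and C5 keeps its hydrogen. At the transition state the reacting atoms form a ring of five atoms.

Now for the path, with the ground rules for its numbers: barriers are counted from the complex of the two partners; unless something else is named they are given in electronic energy, in the gas phase, at B3LYP-D3(BJ)/def2-SVP. Bond orders are Wiberg bond orders in the IAO basis.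

Where does the transition state lie? The transition state comes at 34% of the stretch of the path in which the bonds change, and judged by how far the bond changes have come, the transition state is early. Look at C9-C2 and O7-C5 there; in the calculation, at 34% of the stretch of the path in which the bonds change the electronic energy at B3LYP-D3(BJ)/def2-SVP in the gas phase is 19.1 kcal/mol above the complex of the two partners, with C9-C2 at 2.46 Å (bond order 0.23), O7-C5 at 1.90 Å (0.43).

How high is the barrier? The calculation gives a 19.1 kcal/mol barrier in electronic energy above the complex of the two partners at B3LYP-D3(BJ)/def2-SVP in the gas phase, with a 27.6 kcal/mol barrier in electronic energy above the complex of the two partners at ωB97M-V/def2-TZVP//B3LYP-D3(BJ)/def2-SVP in the gas phase beside it.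

How many stages does the path have? The path has a single stage.

Where along the stretch is each new bond half changed? C9-C2 is half changed at 52% of the stretch of the path in which the bonds change, and O7-C5 is half changed at 41% of that stretch.

Then C9-C2 and O7-C5 once more, as the calculation has them: at 97% of the stretch of the path in which the bonds change the electronic energy at B3LYP-D3(BJ)/def2-SVP in the gas phase is 36.7 kcal/mol below the complex of the two partners, with C9-C2 at 1.58 Å (bond order 0.93), O7-C5 at 1.38 Å (1.06).

The point at 97% of that stretch is not the path's end: its energy stands 17.0 kcal/mol above the minimum at the product end of the path. For the step, the calculation gives a reaction energy of -53.7 kcal/mol in electronic energy between the minima at the two ends of the path at B3LYP-D3(BJ)/def2-SVP in the gas phase. A basis as small as def2-SVP describes oxidised sulfur poorly. With the geometries unchanged, a better level, ωB97M-V/def2-TZVP, gives this step a reaction energy of -44.0 kcal/mol.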